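I look at the step as drawn: `[O-:7][C@@](OCC(F)(F)F)(/C([C@H](C(=O)c1ccc(cc1)O)C(=O)O)=C/c1ccc(cc1)O)[NH2+:6]CCC.[O:8]=[c:1]1[nH:9]cccc1>>CCC[NH:6][C@]([OH:7])(OCC(F)(F)F)/C([C@H](C(=O)c1ccc(O)cc1)C(=O)O)=C/c1ccc(cc1)O.[n:9]1[c:1](cccc1)[OH:8]`. The first thing the forecaster thought was that the pyridone would bridge two sites of the substrate. In kind, the step is a proton relay via 2-pyridone which converts a zwitterionic tetrahedral adduct into the neutral one.

I commit to a plain reading of the drawing. N6 carries a positive charge and two hydrogens. O7 carries a negative charge. Both atoms are bonded to the same carbon. The pyridone has H9 on its ring nitrogen, N9, and O8 on C1. Two bonds must form, O7-H9 and H6-O8. Two must break, N6-H6 and N9-H9.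

Now I follow the forecaster, one thought at a time. The forecaster reasoned that the separated charges would be poorly stabilised in the gas phase. The forecaster expected the trifluoroethoxy group to temper the basicity of O7 only slightly. It argued that a bare alkoxide next to a cationic centre would remain a strong base. The forecaster pictured both hydrogens pulled toward their acceptors in the reactants. It assumed that the heavy atoms would need little reorganisation. The forecaster judged the barrier from these points.

Then come the two breaking bonds. The forecaster reasoned that O7 would be the strongest base present. It thought that N9-H9 would be fairly acidic. The forecaster inferred that H9 should move first. That motion should make O8 more basic as the ring develops pyridonate character. The forecaster thought that the carbonyl oxygen of neutral pyridone would be only a weak base toward an ammonium hydrogen. The transfer of H6 should come second. The forecaster expected N9-H9 to be clearly stretched at the saddle point, with H9 approaching O7. N6-H6 should be lengthened less, elongated by its weak contact with O8 and not transferred.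

I turn to the calculation. A neural network potential named OrbMol v2 supplied the energies and structures. The scale is gas-phase electronic energy, from the path's first minimum; in that minimum the molecules lie together as one complex.

My first question is the height of the step. The calculation gives a barrier that comes to 4.1 kcal/mol. The blind forecast of 3.0 kcal/mol for the barrier lies 1.1 kcal/mol under the calculated value. For the step as a whole I write down a reaction energy of -2.5 kcal/mol between the minima at either end, with the products together as one complex. The start is one located arrangement of the partners, in one conformer, which need not be the lowest.

Next I take the bonds that form. The saddle point has an O7-H9 separation of 1.15 Å in the transition structure. The product has an O7-H9 length of 0.99 Å in the path's last minimum. The other new bond shows H6-O8 at 1.50 Å at the saddle. In the product I read H6-O8 at 1.00 Å in the path's last minimum. Side by side, H6-O8 at the transition state, 1.50 Å, is longer than O7-H9, 1.15 Å.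

I want bond orders as well. Bond orders are Wiberg values, taken from GFN2-xTB. The new bonds show O7-H9 with a bond order of 0.50 in the transition structure and H6-O8 with a bond order of 0.18. On the ring I note O8-C1 with a bond order of 1.38.

Now the bonds that break, and the ammonium side comes next. The substrate shows an N6-H6 distance of 1.04 Å at the reactant end. The computed saddle point has N6-H6 of length 1.10 Å in the transition structure. The guess of 1.12 Å for N6-H6 is 0.02 Å longer than the calculated value. I add N6-H6 with a bond order of 0.70.

One bond remains, on the ring nitrogen. I write down N9-H9 with a bond order of 0.36. In the pyridone I read N9-H9 at 1.05 Å in the path's first minimum. At the transition state I read N9-H9 at 1.35 Å at the transition state. The guess of 1.28 Å for N9-H9 is 0.07 Å shorter than the calculated value. The potential was fitted to ωB97M-V with def2-TZVPD. A fit to DFT on related steps lowered the energy of the saddle point by three tenths of a kcal/mol. Zero-point energy is not part of the electronic energies, and a hydrogen moves in this step. A hydrogen bond that is not drawn joins a hydrogen on nitrogen of the substrate to a carbonyl oxygen of the substrate at all three points.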